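`[N-:1]=[N+:8]=[O:5].C[C:3](CC#N)=[CH2:9]>>C[C@:3]1(CC#N)[N:1]=[N:8][O:5][CH2:9]1`

`[N-:1]=[N+:8]=[O:5].CCC(=O)[C:3](C)=[CH2:9]>>CCC(=O)[C@@:3]1(C)[N:1]=[N:8][O:5][CH2:9]1`

Read from left to right, both reactions drawn here are of one class: each is a 1,3-dipolar cycloaddition of nitrous oxide to an alkene.

The cyanomethyl member and the propanoyl member share one dipole and one set of bond changes. The dipole is nitrous oxide, a chain of the three atoms N1, N8 and O5, drawn with a formal positive charge on N8 and a formal negative charge on N1. Its partner in each case is an alkene whose double bond C9-C3 joins a methylene end, C9, to a carbon, C3, that carries a methyl group and a second substituent. In both members two bonds form: O5-C9 joins the oxygen end of the dipole to the methylene end, and N1-C3 joins the terminal nitrogen to the substituted carbon. C9-C3 drops to a single bond, as does O5-N8. The one group that is changed is the second substituent on C3. In the cyanomethyl member it is a methylene carrying a cyano group; in the propanoyl member it is a carbonyl carbon carrying an ethyl group. It stands directly on C3, an atom of the new bond N1-C3. Each product is a five-membered ring of N1, N8, O5, C9 and C3, with a double bond between N1 and N8, and with the methyl group and the changed group both on C3.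

No structure is optimised anew for the other kind of energy: geometries and harmonic frequencies are those of B3LYP-D3(BJ)/def2-SVP; the numbers compared are barriers at B3LYP-D3(BJ)/def2-SVP in the gas phase; the zero of both barriers is the separated molecules; a gap is called only where it is larger than 1.0 kcal/mol; for the free energies every molecule counts as an ideal gas at 1 atm and 298.15 K; two freely moving molecules have become one body at the saddle point, which trades translation and rotation for vibration, and the free energy counts this trade where the electronic energy does not. In electronic energy the calculation gives 25.1 kcal/mol for the cyanomethyl member and 23.7 kcal/mol for the propanoyl member: the propanoyl member has the lower barrier, by 1.4 kcal/mol. The cyanomethyl member comes to a barrier of 37.1 kcal/mol in free energy, the propanoyl member to one of 35.9 kcal/mol; the gap is 1.2 kcal/mol, and the lower barrier is the propanoyl member's. The cyanomethyl member's barrier moves by +12.0 kcal/mol from electronic energy to free energy, the propanoyl member's by +12.2 kcal/mol; the gap, the propanoyl member's barrier less the cyanomethyl member's, goes from -1.4 kcal/mol to -1.2 kcal/mol: a move of 0.2 kcal/mol. Among 214 counted pairs that 201 reactions of the class form, the same change of the kind of energy moves a barrier by 12.1 kcal/mol in the median and a pair's gap by 0.3 kcal/mol, sizes without sign; eight of ten gaps move by 0.7 kcal/mol or less; 120 of the pairs have a gap that is called in electronic energy: in free energy the order is kept in 103 of these, turned round in none and too close to call in 17; this pair is one of those counted. When a further pair of the class is taken up, what the gap is in electronic energy serves as the estimate in free energy, and eight of ten stay within 0.7 kcal/mol of that; against a gap's 0.3 kcal/mol, a barrier's own median move is 12.1 kcal/mol: twice as much or more; these numbers leave aside how near the harmonic treatment comes to the truth. For this pair the gap's move is 0.2 kcal/mol: within the 0.7 kcal/mol that covers eight cases of ten; the order of the two holds, with the propanoyl member the lower in electronic energy as in free energy.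

How often such an estimate holds was counted on some computed cases of the class; for further cases it may hold less often.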